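`N[C:8]1=[CH:7][CH2:9][C:5]1=O`

Start with what you can read straight off the drawing: what sits on the reacting atoms? C8 bears an amino group, C5 bears the carbonyl oxygen, C7 bears one hydrogen and C9 bears two. The reaction as drawn is `N[C:8]1=[CH:7][CH2:9][C:5]1=O>>N[C:8](=[C:5]=O)[CH:7]=[CH2:9]`.

What changes in this step is this: a carbon-carbon bond breaks, two carbon-carbon single bonds become double bonds and a carbon-carbon double bond becomes a single bond; the class of this step holds steps that start from one molecule, taken from a public data set and computed anew, that share one pattern of such changes with it. Of a structure only the changing bonds, and which of them have an atom in common, decide on membership; 10 non-hydrogen atoms is the largest member's size.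

What is the reactant, then? You have a cyclobutenone, a four-membered carbocycle. The carbonyl carbon C5 is bonded to C8 and to C9, C8 is doubly bonded to C7, and C7 is bonded to C9. That makes C9 the one saturated ring carbon, a methylene. Notice where the amino group stands: on an alkene carbon directly attached to the carbonyl carbon.

Which bonds change? C9-C5 breaks, and this opens the ring. C9-C7 rises to a double bond. C8-C7 drops to a single bond. C5-C8 rises to a double bond. At the saddle point the reacting atoms form a ring of four atoms.

And what is new in the product? You now have an open-chain ketene, an isomer of the reactant. C5 stands between C8 and the oxygen, with a double bond to each. C8 bears the amino group beside a vinyl group, and C9 is the terminal carbon of that vinyl group.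

The two barriers told here count from the minimum at the reactant end of the path; in this class one molecule passes through the saddle point; all at B3LYP-D3(BJ)/def2-SVP, geometries and harmonic frequencies too, as an ideal gas at 298.15 K and 1 atm. A free energy of activation holds more than the electronic barrier: the changes in zero-point energy and thermal enthalpy, and the entropy change times minus the temperature. In free energy the barrier of this step reads 28.7 kcal/mol, in electronic energy 30.4 kcal/mol: they differ by the correction, -1.7 kcal/mol. One molecule keeps its translation and nearly all its rotation: the entropy term alone comes to -0.1 kcal/mol. -1.6 kcal/mol is the median correction over 35 of the class's steps, and -2.6 kcal/mol to -1.0 kcal/mol holds four in five of them; the step told here lies inside that range. With 1.6 kcal/mol taken off, the electronic barrier met the barrier in free energy within 1.0 kcal/mol in at least four of five counted steps; the same serves for a further step of the class. On this step the rule predicts 28.8 kcal/mol, the calculation finds 28.7 kcal/mol, 0.1 kcal/mol away, inside the margin.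

How often such an estimate holds was counted on some computed cases of the class; for further cases it may hold less often.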